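In the reactant `CC[C@H:8]([C:7](C)=[O:3])[Si:5](C)(C)C` the carbon C8 carries four different neighbours: a hydrogen, an ethyl group, the trimethylsilyl group through Si5, and the acetyl carbon C7, which in turn bears a methyl group and the carbonyl oxygen O3. Silicon and oxygen are thus separated only by C8 and C7. In the product `CC/[CH:8]=[C:7](\C)[O:3][Si:5](C)(C)C` the silyl group sits on oxygen. Si5-O3 forms and Si5-C8 breaks, while C8-C7 rises to a double bond and C7-O3 drops to a single bond.

The forecaster reasoned that silicon can widen its coordination and bridge carbon and oxygen on the way. It thought that the carbonyl oxygen would attack silicon readily and that the long carbon-silicon bond would be cheap to loosen. The substituents on the developing alkene were expected to help somewhat. Against this, the forecaster argued that oxygen would have to approach while the old bond to silicon was still largely intact. For the reaction energy, the forecaster judged that the strength of the new silicon-oxygen bond should outweigh the loss of the carbonyl pi bond, and it expected a further small benefit from the trisubstituted alkene.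

Any height quoted for this saddle point needs its convention stated beforehand: the level is ωB97M-V/def2-TZVP//B3LYP-D3(BJ)/def2-SVP in the gas phase and the energies are given in electronic energy, unless something else is named; a barrier is counted from the reactant at its lowest located minimum. For the silyl shift the calculation gives a barrier in electronic energy above the reactant at its lowest located minimum at ωB97M-V/def2-TZVP//B3LYP-D3(BJ)/def2-SVP in the gas phase that comes to 29.6 kcal/mol. The blind forecast of 33.0 kcal/mol for the barrier in electronic energy above the reactant at its lowest located minimum at ωB97M-V/def2-TZVP//B3LYP-D3(BJ)/def2-SVP in the gas phase was 3.4 kcal/mol too high. The two sides of the step are separated by a reaction energy of -9.3 kcal/mol in electronic energy between the separate, relaxed molecules of the two sides at ωB97M-V/def2-TZVP//B3LYP-D3(BJ)/def2-SVP in the gas phase. On that quantity, the blind forecast of -19.0 kcal/mol for the reaction energy in electronic energy between the separate, relaxed molecules of the two sides at ωB97M-V/def2-TZVP//B3LYP-D3(BJ)/def2-SVP in the gas phase was 9.7 kcal/mol too low.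

That one barrier is a single entry among several for the same geometries. Set side by side, the barrier in electronic energy above the reactant at its lowest located minimum in the gas phase, always with the saddle point and the minima on both sides as optimised at B3LYP-D3(BJ)/def2-SVP, comes to 32.9 kcal/mol at B3LYP-D3(BJ)/def2-SVP, 32.6 kcal/mol at B3LYP-D3(BJ)/6-31G(d), 31.4 kcal/mol at PBE0-D3(BJ)/def2-SVP, 35.4 kcal/mol at ωB97X-D/6-311+G(d,p) and 29.6 kcal/mol at ωB97M-V/def2-TZVP. Each alternative can also be referred to the level of the geometry itself. Going from B3LYP-D3(BJ)/def2-SVP to B3LYP-D3(BJ)/6-31G(d)//B3LYP-D3(BJ)/def2-SVP, in electronic energy in the gas phase, moves the barrier, counted from the reactant at its lowest located minimum, by 0.3 kcal/mol, which counts as about the same. With another functional in the same basis, going from B3LYP-D3(BJ)/def2-SVP to PBE0-D3(BJ)/def2-SVP//B3LYP-D3(BJ)/def2-SVP, in electronic energy in the gas phase, lowers the barrier, counted from the reactant at its lowest located minimum, by 1.5 kcal/mol. For the remaining comparison, going from B3LYP-D3(BJ)/def2-SVP to ωB97X-D/6-311+G(d,p)//B3LYP-D3(BJ)/def2-SVP, in electronic energy in the gas phase, raises the barrier, counted from the reactant at its lowest located minimum, by 2.5 kcal/mol.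

The medium is the last variable covered. Going from the gas phase to a conductor-like polarizable continuum model of toluene at B3LYP-D3(BJ)/def2-SVP, in electronic energy, moves the barrier, counted from the reactant at its lowest located minimum, by 0.7 kcal/mol, which counts as about the same, and going from the gas phase to the SMD (solvation model based on density) continuum model of toluene at B3LYP-D3(BJ)/def2-SVP, in electronic energy, moves the barrier, counted from the reactant at its lowest located minimum, by 0.4 kcal/mol, which counts as about the same. Going from the gas phase to a conductor-like polarizable continuum model of acetonitrile at B3LYP-D3(BJ)/def2-SVP, in electronic energy, raises the barrier, counted from the reactant at its lowest located minimum, by 1.3 kcal/mol. Finally, going from the gas phase to the SMD (solvation model based on density) continuum model of acetonitrile at B3LYP-D3(BJ)/def2-SVP, in electronic energy, moves the barrier, counted from the reactant at its lowest located minimum, by 0.9 kcal/mol, which counts as about the same.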